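`CO[C:7]([CH:8]=[CH2:2])=[CH2:4].C[N:5]=[O:6]`

Which bonds between labelled atoms, C2-N5 and C4-O6 among them, have to be made or reduced in order in `CO[C:7]([CH:8]=[CH2:2])=[CH2:4].C[N:5]=[O:6]>>CO[C:7]1=[CH:8][CH2:2][N:5](C)[O:6][CH2:4]1`? As drawn, from left to right, this step is a hetero-Diels-Alder reaction of a diene with a heterodienophile.

The diene `[CH2:2]=[CH:8][C:7](=[CH2:4])OC` is a chain of four carbons, C4, C7, C8 and C2, with double bonds at C7-C4 and C2-C8 and a single bond at C8-C7. C2 and C4 are its two methylene ends, each bearing two hydrogens. C8 bears one hydrogen, and C7 bears the methoxy group in place of a hydrogen. The heterodienophile `C[N:5]=[O:6]` is nitrosomethane: N5 bears the methyl group and a double bond to O6, and O6 is terminal, bonded to N5 alone.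

Two bonds form. C2-N5 joins the methylene end on C8 to the nitrogen, and C4-O6 joins the methylene end on C7 to the oxygen. The oxygen thus meets the end of the diene on the methoxy side, and the nitrogen meets the end on the side of the hydrogen-bearing C8. No bond breaks. C7-C4 drops to a single bond, C2-C8 drops to a single bond, and N5-O6 drops to a single bond, while C8-C7 rises to a double bond. At the saddle point the reacting atoms form a ring of six atoms, and the transition state is endo.

The product `CO[C:7]1=[CH:8][CH2:2][N:5](C)[O:6][CH2:4]1` holds a new six-membered ring in which N5 and O6 stand side by side. N5 now has three single bonds, to the methyl group, C2 and O6, and the methoxy group on C7 stands at the ring's one carbon-carbon double bond.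

On geometries from B3LYP-D3(BJ)/def2-SVP throughout: electronic energies in the gas phase, with barriers from the separated molecules. This step's barrier reads 5.7 kcal/mol at B3LYP-D3(BJ)/def2-SVP and 9.5 kcal/mol at B3LYP-D3(BJ)/def2-TZVP, a move by +3.8 kcal/mol. For that change the class's median is +3.9 kcal/mol over 638 steps computed alike; eight of ten lie between +3.0 kcal/mol and +4.9 kcal/mol; this step lies inside that span. Add the class's median to a barrier at B3LYP-D3(BJ)/def2-SVP: in eight of ten or more of these steps the sum lay within 1.0 kcal/mol of the barrier at B3LYP-D3(BJ)/def2-TZVP; on a next step of the class allow for as much. On this step itself 5.7 kcal/mol with the median added gives 9.6 kcal/mol, 0.1 kcal/mol from the 9.5 kcal/mol at B3LYP-D3(BJ)/def2-TZVP: within that allowance.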